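`O=[N+]([O-])/[CH:6]=[CH:1]/[CH:8]=[CH2:9].Brc1ccc(C[CH:2]=[O:3])cc1`

What stays the same in both reactions is the nitrodiene, `O=[N+]([O-])/[CH:6]=[CH:1]/[CH:8]=[CH2:9]`, with the nitro group on C6 and the terminal methylene at C9, and the aldehyde function, C2 double-bonded to O3. We draw one of the pair on the board: `O=[N+]([O-])/[CH:6]=[CH:1]/[CH:8]=[CH2:9].Brc1ccc(C[CH:2]=[O:3])cc1>>O=[N+]([O-])[C@H:6]1[CH:1]=[CH:8][CH2:9][C@@H:2](Cc2ccc(Br)cc2)[O:3]1`. Reading the drawing, two bonds form, C9-C2 and C6-O3, and a six-membered ring closes through C6, C1, C8, C9, C2 and O3. C2-O3 drops to a single bond, C8-C1 rises to a double bond, and C9-C8 and C1-C6 drop to single bonds.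

Now the one change. One aldehyde is `[O:3]=[CH:2]Cc1ccc(Br)cc1`, carrying the 4-bromophenyl group; the other is `CN(C)C(=O)C[CH:2]=[O:3]`, carrying the dimethylcarbamoyl group. Either group stands on the methylene joined to C2. That methylene is next to an atom that gains a bond, and the group itself sits two bonds away from C2. What does this swap do to the barrier? Does it touch C9-C2, the new bond at C2? Does it reach C6-O3, at the other end of the forming ring?

For all the energies that we write up here, unless something else is named, barriers are counted from the separated molecules and given in electronic energy, in the gas phase, at ωB97M-V/def2-TZVP//B3LYP-D3(BJ)/def2-SVP. Going through the two aldehydes in the calculation, from the dimethylcarbamoyl member to the 4-bromophenyl member the barrier in electronic energy above the separated molecules at ωB97M-V/def2-TZVP//B3LYP-D3(BJ)/def2-SVP in the gas phase goes up by 1.8 kcal/mol, from 23.3 kcal/mol to 25.1 kcal/mol.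

Let us look at the two transition states. In each member the reacting atoms form a ring of six atoms, and the shape is endo. We want to know how far each bond has come, and for that, bond orders are Wiberg bond orders in the IAO basis, at B3LYP-D3(BJ)/def2-SVP. C2 carries the methylene with the changed group, so we begin with the new bond at that carbon and hold it against the other one. C9-C2 is further along than C6-O3 at the transition state of the 4-bromophenyl member. Turning to the other aldehyde, at the transition state of the dimethylcarbamoyl member, C6-O3 is less advanced than C9-C2.

How do the two members line up, bond by bond? In the optimised structures, the two members are about the same in the C9-C2 distance, the C6-O3 distance, the share of its change in bond order that C9-C2 has made and the share of its change in bond order that C6-O3 has made, all at the transition state. Where on the path do these saddle points stand? Here the transition state is central in both members.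

And where does each reaction end, once the ring is closed? For the two products, the reaction energy in electronic energy between the separate, relaxed molecules of the two sides at ωB97M-V/def2-TZVP//B3LYP-D3(BJ)/def2-SVP in the gas phase for the dimethylcarbamoyl member, -31.6 kcal/mol, is lower than that for the 4-bromophenyl member, -30.3 kcal/mol.

We take one more look at the two barriers, on the geometries themselves: the barrier in electronic energy above the separated molecules at B3LYP-D3(BJ)/def2-SVP in the gas phase for the dimethylcarbamoyl member, 16.3 kcal/mol, is lower than that for the 4-bromophenyl member, 18.5 kcal/mol.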